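`CC[C@@H:9](C)[CH2:1][O:8][CH:2]=[O:4]>>CC[C:9](C)=[CH2:1].[O:8]=[CH:2][OH:4]`

`C1CC[CH:9]([CH2:1][O:8][CH:2]=[O:4])C1>>[OH:4][CH:2]=[O:8].C1CC[C:9](=[CH2:1])C1`

The two reactions drawn here belong to one class: read from left to right, each is an ester pyrolysis (syn elimination of an acid from a carboxylic or carbonic ester).

The 2-methylbutyl member and the cyclopentylmethyl member share one reacting core: a formate ester in which the carbonyl carbon C2 carries O4 and O8, O8 is bound to the methylene carbon C1, and C1 is bound to C9, which bears the hydrogen H9. In each, the H9-O4 bond forms, and the H9-C9 and C1-O8 bonds break. C9-C1 rises to a double bond, O8-C2 rises to a double bond and C2-O4 drops to a single bond. The reacting atoms form a ring of six atoms at the transition state. The group changed is the alkyl group on O8. The difference sits on C9, an atom that bears H9 and ends up in the alkene double bond. In the 2-methylbutyl member C9 carries a methyl and an ethyl group; in the cyclopentylmethyl member C9 belongs to a five-membered carbocycle. Both members give formic acid, built from O8, C2, O4 and H9. The other product is an alkene with its double bond at C9-C1, open-chain in the 2-methylbutyl member and methylenecyclopentane in the cyclopentylmethyl member.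

Gaps of 1.0 kcal/mol or less are left uncalled; the numbers compared are barriers at B3LYP-D3(BJ)/def2-SVP in the gas phase; each structure is optimised at B3LYP-D3(BJ)/def2-SVP, and the harmonic frequencies are computed on it at the same level; either member's barrier starts from the reactant at its lowest located minimum; zero-point-corrected means that the zero-point energy of the harmonic vibrations is added to the electronic energy. The barriers in electronic energy are 49.8 kcal/mol for the 2-methylbutyl member and 48.7 kcal/mol for the cyclopentylmethyl member; the cyclopentylmethyl member's is the lower by 1.1 kcal/mol. In the zero-point-corrected energy the barrier is 44.9 kcal/mol for the 2-methylbutyl member and 43.8 kcal/mol for the cyclopentylmethyl member: the cyclopentylmethyl member has the lower one, by 1.1 kcal/mol. The barriers move by -4.9 kcal/mol for the 2-methylbutyl member and by -4.9 kcal/mol for the cyclopentylmethyl member between electronic energy and the zero-point-corrected energy; the gap, the cyclopentylmethyl member's barrier less the 2-methylbutyl member's, stays at -1.1 kcal/mol: no move, to the tenth. Over 157 counted pairs, made of 169 reactions of this class, the median size of a barrier's move is 4.6 kcal/mol, that of a gap's move 0.2 kcal/mol; 0.4 kcal/mol or less holds for eight of ten gaps; counted over the 105 pairs whose gap is called in electronic energy: the same order in the zero-point-corrected energy in 102, the other order in none, too close to call in 3; this pair is one of those counted. If a further pair of this class is in question, carry the gap over from electronic energy to the zero-point-corrected energy unchanged and allow 0.4 kcal/mol, which covers eight cases of ten; a single barrier is another matter: its median move, 4.6 kcal/mol, is at least twice the gap's, 0.2 kcal/mol; these numbers are on the change of the kind of energy alone, not on how true the harmonic treatment is. This pair's own move of the gap, 0.0 kcal/mol, lies within the 0.4 kcal/mol of eight in ten; the cyclopentylmethyl member has the lower barrier in electronic energy and in the zero-point-corrected energy alike: the order holds.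

How often such an estimate holds was counted on some computed cases of the class; for further cases it may hold less often.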